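`C[C:4](O)=[O:2].N[N:6]=[CH2:7]`

Four atoms carry the whole change: C4, O2, C7 and N6, and at the saddle point they form a ring of four. The carbonyl carbon C4 and its oxygen O2 come from `C[C:4](=[O:2])O`. The nitrogen N6 and the methylene carbon C7 come from `[CH2:7]=[N:6]N`.

Which bonds have to change? Reading the drawn structures, C4-N6 forms and O2-C7 forms. In the same step C4-O2 drops to a single bond and C7-N6 drops to a single bond. The product is `C[C:4]1(O)[O:2][CH2:7][N:6]1N`, in which C4 still bears its methyl and hydroxyl groups and N6 still bears its amino group.

How are the energies of this step counted? Here barriers are counted from the separated molecules; unless something else is named they are given in electronic energy, in the gas phase, at B3LYP-D3(BJ)/def2-SVP. The saddle point and the minima on both sides were optimised at that level, and the other levels are single points on those structures.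

How high is the climb at the geometry's own level? The calculation gives a barrier of 49.7 kcal/mol in electronic energy above the separated molecules at B3LYP-D3(BJ)/def2-SVP in the gas phase.

What does the same functional give once its dispersion term is left off? The calculation gives a barrier of 54.5 kcal/mol in electronic energy above the separated molecules at B3LYP/def2-SVP//B3LYP-D3(BJ)/def2-SVP in the gas phase.

What does the other functional, with its own basis set, give for the same step? The calculation gives a barrier of 53.3 kcal/mol in electronic energy above the separated molecules at M06-2X/def2-TZVP//B3LYP-D3(BJ)/def2-SVP in the gas phase.

How does each of these two numbers stand against the one at the geometry's own level? For the functional taken without its dispersion term, going from B3LYP-D3(BJ)/def2-SVP to B3LYP/def2-SVP//B3LYP-D3(BJ)/def2-SVP, in electronic energy in the gas phase, raises the barrier, counted from the separated molecules, by 4.9 kcal/mol.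

And for the second functional, going from B3LYP-D3(BJ)/def2-SVP to M06-2X/def2-TZVP//B3LYP-D3(BJ)/def2-SVP, in electronic energy in the gas phase, raises the barrier, counted from the separated molecules, by 3.6 kcal/mol.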